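Start with the groups at the reacting atoms, in the reaction as you see it drawn: `[H]/[N:9]=[CH:5]\C.C[C:7](=O)[C:1](N)=O>>C[C:7](=O)[C@H:5](C)[NH:9][C:1](N)=O`. A carbon-carbon bond forms, a carbon-nitrogen bond forms, a carbon-carbon bond breaks and a carbon-nitrogen double bond becomes a single bond: this step and the other members of its class, steps that start from two molecules, taken from a public data set and computed anew, share this pattern of bonds. The sorting looks at the changing bonds and at which of them share an atom, at nothing beyond in the molecules; the members hold up to 10 non-hydrogen atoms.

What are the two molecules? The one on the left is an imine: C5 carries a methyl group and a hydrogen, and N9, joined to C5 by the double bond, carries a hydrogen. The other is a ketone and an amide joined directly at their carbonyl carbons. C7 is the ketone carbon and bears a methyl group; C1 is the amide carbon and bears an amino group. Which bond is given up? C1-C7, the link between the two carbonyl carbons, breaks. What takes its place? C7 bonds to the imine carbon, where C7-C5 forms, and C1 bonds to the imine nitrogen, where C1-N9 forms. C5-N9 drops to a single bond. At the saddle point the reacting atoms C1, C7, C5 and N9 form a ring of four atoms. And what do you get? An open chain: C5 now bears the acetyl group, and N9 bears the carbonyl carbon of a urea.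

Both barriers are electronic energies in the gas phase, counted from the separated molecules, on geometries from B3LYP-D3(BJ)/def2-SVP. This step's barrier is 75.9 kcal/mol at M06-2X/def2-TZVP and 77.1 kcal/mol at ωB97M-V/def2-TZVP: it moves by +1.2 kcal/mol. Its class, 44 steps computed alike, has a median of +0.6 kcal/mol for that change, with eight of ten from -0.8 kcal/mol to +1.2 kcal/mol: this step lies at the upper edge of that span. The class moves by +0.6 kcal/mol in the median, by less than its allowance; on a single step the median may help or not; for a next step computed alike expect the barrier at ωB97M-V/def2-TZVP within 1.4 kcal/mol of its barrier at M06-2X/def2-TZVP plus the class's median: eight of ten or more of the counted steps lay inside. Left as it stands, this step's 75.9 kcal/mol at M06-2X/def2-TZVP lies 1.2 kcal/mol from its barrier at ωB97M-V/def2-TZVP; adding the median gives 76.5 kcal/mol and leaves 0.6 kcal/mol: within the allowance. This step is one of the 44 steps counted.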